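Which bonds have to be made and broken? In `COC[C@@H:8]([CH:4]=[CH2:9])[N+:1](C)(C)[O-:7]>>COC/[CH:8]=[CH:4]/[CH2:9][O:7][N:1](C)C`, C9-O7 is the one to be made and C8-N1 the one to be broken.

The step drawn here, read from left to right, is a [2,3]-Meisenheimer rearrangement of an allylic amine oxide.

What is the molecule on the left? It is a tertiary amine oxide, neutral as a whole: N1 bears a formal positive charge and O7 a formal negative charge. Two methyl groups stand on N1.

What stands at the reacting carbon atoms? C8 is a stereocentre, drawn with one defined configuration, and it carries a hydrogen and a methoxymethyl group beside N1 and C4. C4 and C9 make up the vinyl group, with C9 as its unsubstituted methylene end.

What is the molecule on the right? It is a hydroxylamine ether whose atoms carry no formal charges. Its allyl chain is attached through C9 to O7, and the methoxymethyl group stands at the other end of that chain, on C8.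

What becomes of the three carbon atoms between? C4-C8 rises to a double bond and C9-C4 drops to a single bond. C8 is a stereocentre on the left side alone. The new double bond is drawn trans, with the methoxymethyl group and C9 on opposite sides.

Everything here is at B3LYP-D3(BJ)/def2-SVP in the gas phase, the geometries and harmonic frequencies too; each reaction energy is the difference between the reactant and the product, each at its lowest located minimum: what the product side has, less what the reactant side has; in this class one molecule becomes another. The electronic reaction energy of this step, -13.3 kcal/mol, becomes -14.1 kcal/mol with zero-point energy: the correction amounts to -0.8 kcal/mol. Every vibration keeps some energy even at absolute zero, its zero-point energy, and the correction is the change of that energy; the number of molecules stays the same, so no free motion is traded for vibration: the correction comes from vibrations that have grown stiffer or softer. For the 17,607 computed steps of whatever class in which one molecule becomes another, the largest with 26 non-hydrogen atoms, the middle one of the corrections is 0.0 kcal/mol; four in five stay between -0.9 kcal/mol and +1.9 kcal/mol; for any such step of a class not counted here the rule by the count of molecules lets the electronic reaction energy stand as the estimate; margin 1.9 kcal/mol. Taken by itself, this class has 91 counted steps with a median correction of -0.6 kcal/mol, and -1.0 kcal/mol to -0.1 kcal/mol holds four in five; the step told here stands inside that range. Knowing the class sharpens the estimate: take 0.6 kcal/mol off the electronic reaction energy of a further step to reach the one with zero-point energy, margin 0.5 kcal/mol (how far that range reaches from its median: at least four in five of the counted steps stay within that margin); such a margin covers the correction alone and says nothing of how accurate either reaction energy is; this class's margin exceeds half of its median correction (0.5 kcal/mol against 0.6 kcal/mol): four in five counted steps are corrected the same way, by anything from -1.0 kcal/mol to -0.1 kcal/mol, so the class's rule gives the sign rather than the amount. Worked on this step, the rule by the count of molecules keeps -13.3 kcal/mol; the calculation has -14.1 kcal/mol; the two lie 0.8 kcal/mol apart, inside the count's margin of 1.9 kcal/mol. By the class's median, -13.3 kcal/mol less 0.6 kcal/mol, the estimate for this step is -13.9 kcal/mol: a gap of 0.2 kcal/mol to the computed -14.1 kcal/mol, inside the class's margin of 0.5 kcal/mol; of the two the class's rule lands nearer.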